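`C[CH:9]=[O:3].C/[N:5]=[CH:6]/C`

Student: If I quote a barrier for this ring closure, how far does the number depend on the level at which it is evaluated?

Tutor: Start with the bonds. N5-C9 forms and C6-O3 forms; these are the two new bonds. Within the aldehyde `C[CH:9]=[O:3]`, C9-O3 drops to a single bond, and within the imine `C/[N:5]=[CH:6]/C`, C6-N5 drops to a single bond. The nitrogen of the imine goes to the carbonyl carbon, and the carbonyl oxygen goes to the imine carbon. The outcome is `C[N:5]1[C@H:9](C)[O:3][C@H:6]1C`, in which N5, C9, O3 and C6 are joined in a closed loop, each carbon carrying a methyl group and the nitrogen carrying one as well. At the saddle point the reacting atoms form a ring of four atoms.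

The saddle point and the minima on both sides of it were optimised at B3LYP-D3(BJ)/def2-SVP, and every other level here is a single point on those geometries. Before any energy comes a word on conventions: energies are given in electronic energy at B3LYP-D3(BJ)/def2-SVP in the gas phase, unless something else is named, and a barrier is counted from the separated molecules.

Two questions are open. What does a change of level do to the barrier of this step? And what does the dispersion term contribute at the geometry's own level?

Take the dispersion term to begin with: at B3LYP-D3(BJ)/def2-SVP, in electronic energy, the D3(BJ) dispersion term lowers the barrier, counted from the separated molecules, by 5.7 kcal/mol.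

Now the two levels with the other basis set, one by one. For the first of them, going from B3LYP-D3(BJ)/def2-SVP to M06-2X/def2-TZVP//B3LYP-D3(BJ)/def2-SVP, in electronic energy in the gas phase, raises the barrier, counted from the separated molecules, by 2.3 kcal/mol. For the second, going from B3LYP-D3(BJ)/def2-SVP to ωB97M-V/def2-TZVP//B3LYP-D3(BJ)/def2-SVP, in electronic energy in the gas phase, raises the barrier, counted from the separated molecules, by 1.1 kcal/mol.

With the shifts told, how high is the barrier itself at each of the four levels? Written out side by side for this one saddle point, on the geometries optimised at B3LYP-D3(BJ)/def2-SVP, the saddle point's and those of the minima on both sides, the barrier in electronic energy above the separated molecules in the gas phase comes to 40.9 kcal/mol at B3LYP-D3(BJ)/def2-SVP, 46.6 kcal/mol at B3LYP/def2-SVP, 43.2 kcal/mol at M06-2X/def2-TZVP and 42.0 kcal/mol at ωB97M-V/def2-TZVP.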